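`CCc1cccc([C:3]#[N+:2][S-:9])c1.Cl[C:5]#[CH:8]`

C3-C5 and S9-C8: those are the two new bonds you have to make, and you can read them straight off `CCc1cccc([C:3]#[N+:2][S-:9])c1.Cl[C:5]#[CH:8]>>CCc1cccc(-[c:3]2[n:2][s:9][cH:8][c:5]2Cl)c1`. As drawn, from left to right, this step is a 1,3-dipolar cycloaddition of a nitrile sulfide to an alkyne. What is on the left? In the first molecule, C3 is triple-bonded to N2, N2 carries a formal plus charge, and S9, bonded to N2, carries a formal minus charge. C3 also bears a benzene ring, with an ethyl group meta to C3. The second molecule is chloroacetylene, with a triple bond C5-C8; C5 carries the chlorine and C8 the hydrogen. What is on the right? One molecule, an isothiazole: a five-membered ring running C3, N2, S9, C8, C5 and back to C3, with neither formal charge left. In that ring, the benzene ring stands on C3 and the chlorine on the neighbouring atom C5, while C8, with its hydrogen, is bonded to S9. And what has to be broken? No pair of bonded atoms comes apart: C3-N2 and C5-C8, triple bonds on the left, are ring bonds on the right. The comparison is of electronic energies in the gas phase; each reaction energy is taken between the separate, relaxed molecules of the two sides; the geometries come from B3LYP-D3(BJ)/def2-SVP and stay the same at both levels. The reaction energy of this step is -83.4 kcal/mol at B3LYP-D3(BJ)/def2-SVP, -90.0 kcal/mol at ωB97M-V/def2-TZVP, a shift of -6.6 kcal/mol. For this class (396 counted steps), the shift has a median of -6.5 kcal/mol, eight of ten from -8.3 kcal/mol to -4.7 kcal/mol; this step, one of those counted, lies inside that span. For a further step in this class, its reaction energy at B3LYP-D3(BJ)/def2-SVP less 6.5 kcal/mol stands for the one at ωB97M-V/def2-TZVP, give or take 1.8 kcal/mol, that span's farthest reach from its median; the margin tells how well the one level can stand in for the other in this class, not how accurate either is. Worked on this step, -83.4 kcal/mol less 6.5 kcal/mol makes -89.9 kcal/mol; the value computed at ωB97M-V/def2-TZVP is -90.0 kcal/mol, 0.1 kcal/mol away, inside the margin.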